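`C[N:8](C)[N:5](N)[CH2:1][C:9]#N`

Read the drawing at the reacting atoms: N5 bears an amino group, N8 two methyl groups, C1 two hydrogens, and C9 the nitrile nitrogen of a cyano group: `C[N:8](C)[N:5](N)[CH2:1][C:9]#N>>N[N:5]=[CH2:1].C[N:8](C)[C:9]#N`.

The steps classed with this one are steps that start from one molecule, taken from a public data set and computed anew; they share one pattern of bonds with it: a carbon-nitrogen bond forms, a carbon-carbon bond breaks, a nitrogen-nitrogen bond breaks and a carbon-nitrogen single bond becomes a double bond. For the class it counts which bonds change and which of them share an atom, nothing else in the molecule; no member has more than 9 non-hydrogen atoms.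

What is the reactant? It is one molecule, a chain of three nitrogens with N5 in the middle, and N5 also carries a cyanomethyl arm made of C1 and C9. Which bonds change between these atoms? N8-C9 forms, which joins the end nitrogen of the chain to the cyano carbon. C1-C9 breaks, which parts the cyano carbon from the methylene carbon. N5-N8 breaks, which opens the chain of nitrogens. C1-N5 rises to a double bond. What do the reacting atoms make at the saddle point? There C1, N5, N8 and C9 form a ring of four atoms. And what comes out? The step ends in two molecules: formaldehyde hydrazone `[CH2:1]=[N:5]N`, with a methylene end on N5, and dimethylcyanamide `CN(C)C#N`, with the dimethylamino group now on the cyano carbon.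

Geometries from B3LYP-D3(BJ)/def2-SVP; on them electronic energies in the gas phase, barriers from the minimum at the reactant end of the path. From M06-2X/def2-TZVP to ωB97M-V/def2-TZVP this step's barrier goes from 61.1 kcal/mol to 59.4 kcal/mol: by -1.7 kcal/mol. Eight of ten of the 57 steps of its class computed alike show a move between -1.8 kcal/mol and -0.1 kcal/mol, with a median of -1.0 kcal/mol: this step lies inside that span. For a next step of this class computed alike, add the class's median to its barrier at M06-2X/def2-TZVP and allow 0.9 kcal/mol either way for the barrier at ωB97M-V/def2-TZVP: of the steps counted, eight of ten or more bear that out. Left as it stands, this step's 61.1 kcal/mol at M06-2X/def2-TZVP lies 1.7 kcal/mol from its barrier at ωB97M-V/def2-TZVP; adding the median gives 60.1 kcal/mol and leaves 0.7 kcal/mol: within the allowance. This step belongs to the 57 steps counted.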